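How high is the barrier for the benzene ring in this molecule to swing past its fused partner? Begin with the drawing.

`[c:4]12[c:8]([cH:2]n(c2ncnc1[CH3:10])[C@@H]1O[C@@H]([C@H]([C@H]1O)O)CO)-[c:3]1[c:9]([S:1]C)ccc[cH:5]1`

The moving part is the bond C3-C8, which joins a benzene ring to a five-membered ring, itself fused to a six-membered ring holding nitrogen atoms. The step is a biaryl-type turn through the plane. A sugar ring sits on the nitrogen of the five-membered ring, and a methyl group sits on the six-membered ring, on the carbon bonded to C4. Both energies and geometries rest on a neural network potential named OrbMol v2. Next to the axis, C5 bears a hydrogen, C9 bears a sulfur substituent, C2 bears a hydrogen and C4 belongs to a fused ring.

A forecaster studied the same drawing and reasoned from the contacts alone. The forecaster saw that the flat form set both contacts at once: C9 with its methylthio group passing C2 and H2 on this edge, and C5 with H5 passing C4 on the opposite edge, beyond which lay the methyl group bearing H10. This route looked like the easier flat passage, because the bulky sulfur group met only a hydrogen, which the five-membered ring splayed away, and the methyl group on sulfur could turn out of the ring plane. The harder contact seemed to be H5 against the methyl group on the six-membered ring, and the forecaster thought the flat form would ease it by bending the C3-C8 bond outward, widening angles and puckering a little. With both edges crowded at once, the forecaster pictured a real but not locking barrier, above that of a biaryl with a single ortho group and well below that of a stable atropisomer. At the start, the methyl group and the sulfur group seemed to push the rings well out of plane, while some conjugation and the wide exterior angles of the five-membered ring held them short of perpendicular.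

Now the calculation. Barriers start from the first minimum, as gas-phase electronic energy. On that scale the path makes a climb of 14.8 kcal/mol to the saddle point. The path started from one initial conformer. The end minus the start comes to 0.5 kcal/mol, and the two count as level.

Next comes the geometry of the path. At the transition state C9 faces C2 and C5 faces C4. The passage with C9 facing C4 was not computed. The dihedral angle C9-C3-C8-C4 measures -169° at the transition state. The twist about C3-C8 reads 7° in the transition state, against about 75° at the start and about 70° at the end. At the saddle point, where C9 meets C2, S1···H2 is down to 2.28 Å. On the edge where C5 faces C4, the closest contact at the transition state is H5···H10 at 1.93 Å. C3-C8 keeps the value 1.48 Å from start to end. The angle C9-C3-C8 is 120° at the start, 126° at the saddle and 120° at the end. The potential approximates ωB97M-V/def2-TZVPD.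

Now the forecast can be scored. For the barrier the guess stood at 14.0 kcal/mol, 0.8 kcal/mol too low. On the twist at the start the forecaster gave 68°, which is about 7° too narrow.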